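In the reaction `CC(C)/[CH:5]=[S+:4]/[O-:2].Clc1cccc([CH:1]=[CH2:8])c1>>CC(C)[C@H:5]1[S:4][O:2][C@@H:1](c2cccc(Cl)c2)[CH2:8]1`, an isopropyl group and one hydrogen sit on C5, and a phenyl ring with a chlorine meta to the alkene sits on C1, next to the unsubstituted methylene end C8. The step drawn here, read from left to right, is a 1,3-dipolar cycloaddition of a sulfine (a thiocarbonyl oxide) to an alkene.

The sulfine `CC(C)/[CH:5]=[S+:4]/[O-:2]` is a chain of three atoms, C5, S4 and O2, with a double bond between C5 and S4. S4 carries the formal positive charge and O2 the formal negative charge, and the isopropyl group and O2 are drawn on opposite sides of that double bond. The alkene `[CH2:8]=[CH:1]c1cccc(Cl)c1` is a substituted styrene: its two alkene carbons are C1 and C8, C1 is attached to the aromatic ring, and the chlorine stands on the ring carbon meta to that attachment. The two ends of the three-atom chain, C5 and O2, are the atoms that meet the alkene. The isopropyl-bearing end meets the methylene end: C5-C8 forms. The oxygen end meets the aryl-bearing carbon: O2-C1 forms. C5-S4 drops to a single bond, and C8-C1 drops to a single bond. The product `CC(C)[C@@H:5]1[CH2:8][C@H:1](c2cccc(Cl)c2)[O:2][S:4]1` holds a new saturated five-membered ring with sulfur and oxygen side by side, and its formal charges are gone. S4 now bears only C5 and O2, C5 bears the isopropyl group and C8, and C1 bears the aryl ring and O2; C5 and C1 are both drawn as stereocentres of defined configuration.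

Electronic energies in the gas phase, barriers from the separated molecules; both levels on geometries from B3LYP-D3(BJ)/def2-SVP. This step's barrier reads 15.0 kcal/mol at M06-2X/def2-TZVP and 15.3 kcal/mol at ωB97M-V/def2-TZVP, a move by +0.3 kcal/mol. Of its class 423 steps are computed alike: for them that move has a median of +0.3 kcal/mol, and eight of ten lie between -0.3 kcal/mol and +0.8 kcal/mol: this step lies inside that span. The class's median move, +0.3 kcal/mol, is small: what counts on a next step of this class computed alike is the allowance: the barrier at M06-2X/def2-TZVP with the median added came within 0.6 kcal/mol of the barrier at ωB97M-V/def2-TZVP in eight of ten or more of these steps. For this step too the sum came within the allowance: 15.3 kcal/mol, 0.0 kcal/mol from its barrier at ωB97M-V/def2-TZVP.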